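`CO[C:7]1=[C:8](c2ccccn2)[CH2:6][C:1](=O)[O:3][CH2:4]1`

A: A methoxy group sits on C7 and a pyridyl ring on C8 in `CO[C:7]1=[C:8](c2ccccn2)[CH2:6][C:1](=O)[O:3][CH2:4]1>>CO[C:7]([C:8](c1ccccn1)=[CH2:6])=[CH2:4].O=[C:1]=[O:3]`.

B: What flanks those two carbons?

A: C6 is a methylene between C8 and the carbonyl carbon C1, and C4 is a methylene between C7 and the ring oxygen O3. That closes a six-membered ring.

B: Which bonds change?

A: C6-C1 and C4-O3 break. C6-C8 and C7-C4 rise to double bonds, O3-C1 rises to a double bond, and C8-C7 drops to a single bond.

A: As drawn, from left to right, this step is a retro-hetero-Diels-Alder loss of carbon dioxide from a 3,6-dihydro-2-pyranone to a diene.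

B: What would one expect from the structures alone?

A: The forecaster reasoned that the step would be demanding, since two sigma bonds would break with little compensation until late along the path. It thought the stability of carbon dioxide would make the loss less costly. The methoxy and pyridyl groups should shave some energy off the barrier as well. For the overall energy, the forecaster reasoned that one carbon-oxygen pi bond and one carbon-carbon pi bond would replace the two sigma bonds. It expected the reaction to be uphill, with the conjugated diene checking the cost.

B: So how high is the climb?

A: What follows is electronic energy at ωB97M-V/def2-TZVP on geometries from B3LYP-D3(BJ)/def2-SVP in the gas phase wherever nothing else is named, with each barrier counted from the reactant at its lowest located minimum. The calculation finds a barrier of 47.4 kcal/mol in electronic energy above the reactant at its lowest located minimum at ωB97M-V/def2-TZVP//B3LYP-D3(BJ)/def2-SVP in the gas phase. For the climb itself, the blind forecast of 42.0 kcal/mol for the barrier in electronic energy above the reactant at its lowest located minimum at ωB97M-V/def2-TZVP//B3LYP-D3(BJ)/def2-SVP in the gas phase was 5.4 kcal/mol too low.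

B: Now bring in the zero-point energy.

A: That brings a barrier of 45.0 kcal/mol in electronic energy with zero-point energy above the reactant at its lowest located minimum at ωB97M-V/def2-TZVP//B3LYP-D3(BJ)/def2-SVP in the gas phase.

B: And enthalpy?

A: There the step has a barrier of 45.0 kcal/mol in enthalpy above the reactant at its lowest located minimum at ωB97M-V/def2-TZVP//B3LYP-D3(BJ)/def2-SVP in the gas phase.

B: What is the free energy of activation, strictly?

A: It is the cost of reaching the saddle point once thermal motion at a set temperature is counted in. Its first form is a barrier of 45.5 kcal/mol in free energy (harmonic, 1 atm) above the reactant at its lowest located minimum at ωB97M-V/def2-TZVP//B3LYP-D3(BJ)/def2-SVP in the gas phase.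

B: And with the low modes treated apart?

A: Those give a barrier of 45.3 kcal/mol in free energy (low modes after Grimme, 1 atm) above the reactant at its lowest located minimum at ωB97M-V/def2-TZVP//B3LYP-D3(BJ)/def2-SVP in the gas phase.

B: What about the standard state?

A: Changing it gives a barrier of 45.3 kcal/mol in free energy (low modes after Grimme, 1 M) above the reactant at its lowest located minimum at ωB97M-V/def2-TZVP//B3LYP-D3(BJ)/def2-SVP in the gas phase.

B: Where does the step lead?

A: The path has a reaction energy in electronic energy between the minima at the two ends of the path at ωB97M-V/def2-TZVP//B3LYP-D3(BJ)/def2-SVP in the gas phase that comes to -5.6 kcal/mol. Beside it stands a reaction energy in electronic energy between the minima at the two ends of the path at B3LYP-D3(BJ)/def2-SVP in the gas phase that comes to -4.3 kcal/mol. The step also shows a reaction energy in electronic energy between the separate, relaxed molecules of the two sides at ωB97M-V/def2-TZVP//B3LYP-D3(BJ)/def2-SVP in the gas phase that comes to -1.3 kcal/mol. The blind forecast of 5.0 kcal/mol for the reaction energy in electronic energy between the separate, relaxed molecules of the two sides at ωB97M-V/def2-TZVP//B3LYP-D3(BJ)/def2-SVP in the gas phase was 6.3 kcal/mol too high.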